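`N#Cc1cccc([C:4]2=[CH:3][CH2:5][S:6](=O)(=O)[CH2:7]2)c1`

Bonds C5-S6, C7-S6, C5-C3, C4-C7 and C3-C4 are the ones that change in `N#Cc1cccc([C:4]2=[CH:3][CH2:5][S:6](=O)(=O)[CH2:7]2)c1>>N#Cc1cccc([C:4]([CH:3]=[CH2:5])=[CH2:7])c1.O=[S:6]=O`. The step drawn here, read from left to right, is a cheletropic loss of sulfur dioxide from a 3-sulfolene to a diene.

What is the reactant? It is a five-membered ring of four carbons and one sulfur, running C4, C3, C5, S6, C7 and back to C4. The ring holds one carbon-carbon double bond, between C3 and C4. S6 carries two doubly bonded oxygens and stands between the methylene carbons C5 and C7.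

What sits at the reacting atoms? C4 carries the one substituent on the ring: a benzene ring, attached through one of its carbons, with a cyano group in the meta position to that carbon. C3 bears one hydrogen, and C5 and C7 bear two hydrogens each. C5 is bonded to C3 and C7 to C4, so the four carbons form a chain running C5, C3, C4, C7, and S6 bridges its two ends.

Which bonds are lost? C5-S6 and C7-S6 break. These are the two links between S6 and the carbon chain, and S6 leaves with both its oxygens as sulfur dioxide, `O=S=O`.

What becomes of the carbons? They end up in the open diene `[CH2:5]=[CH:3][C:4](=[CH2:7])c1cccc(C#N)c1`. C5-C3 rises to a double bond, C4-C7 rises to a double bond, and C3-C4 drops to a single bond. C5 and C7 are now terminal methylene carbons, C3 keeps its hydrogen, and C4 bears the benzene ring with its cyano group. No bond to hydrogen changes, and no bond of the benzene ring or the cyano group changes.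

Barriers from the reactant at its lowest located minimum, in electronic energy, in the gas phase, on geometries optimised at B3LYP-D3(BJ)/def2-SVP. 20.2 kcal/mol at B3LYP/def2-SVP, 19.9 kcal/mol at B3LYP-D3(BJ)/def2-SVP: this step's barrier moves by -0.3 kcal/mol between the two. Its class, 477 steps computed alike, has a median of 0.0 kcal/mol for that change, with eight of ten from -1.0 kcal/mol to +1.1 kcal/mol: this step lies inside that span. The class's median move, 0.0 kcal/mol, is small: what counts on a next step of this class computed alike is the allowance: the barrier at B3LYP/def2-SVP with the median added came within 1.1 kcal/mol of the barrier at B3LYP-D3(BJ)/def2-SVP in eight of ten or more of these steps. For this step too the sum came within the allowance: 20.2 kcal/mol, 0.3 kcal/mol from its barrier at B3LYP-D3(BJ)/def2-SVP. On the same geometries the more reliable ωB97M-V/def2-TZVP gives this step a barrier of 33.2 kcal/mol.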